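`CCC[C@H:5]([CH:6]=[CH2:1])[O:3][C:7](C(F)(F)F)=[NH:4]`

The question is how high the barrier of this step stands and what that number means. C5 carries the propyl chain and a hydrogen, and it joins O3 to C6, which is doubly bonded to the terminal methylene C1. O3 is bound to C7, which carries the trifluoromethyl group and a double bond to N4, and N4 bears a hydrogen. The step as drawn is `CCC[C@H:5]([CH:6]=[CH2:1])[O:3][C:7](C(F)(F)F)=[NH:4]>>CCC/[CH:5]=[CH:6]\[CH2:1][NH:4][C:7](C(F)(F)F)=[O:3]`.

The step drawn here, read from left to right, is a [3,3]-sigmatropic rearrangement of an allylic imidate to an amide (the Overman type). N4-C1 forms and O3-C5 breaks. C7-O3 rises to a double bond, C5-C6 rises to a double bond, N4-C7 drops to a single bond and C6-C1 drops to a single bond. The reacting atoms form a ring of six atoms at the transition state, in a chair.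

The forecaster reasoned that the trifluoromethyl group would leave C7 electron-poor and would ease the breaking of O3-C5. It reasoned that N4 would remain an adequate nucleophile toward C1. The forecaster argued that no solvent would be present to stabilise the charge-separated character of the transition state. For the overall energy, the forecaster reasoned that trading a carbon-nitrogen double bond and a carbon-oxygen single bond for a carbon-oxygen double bond and a carbon-nitrogen single bond would release energy. It reasoned that the amide would enjoy a stabilisation that the imidate lacks. It thought the internal alkene would add further stabilisation, slightly offset by the cis geometry.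

The level is ωB97M-V/def2-TZVP//B3LYP-D3(BJ)/def2-SVP in the gas phase, the energies are given in electronic energy and a barrier is counted from the reactant at its lowest located minimum, unless something else is named. Bare electronic energy comes first, and the calculation finds a barrier that comes to 38.4 kcal/mol above the reactant at its lowest located minimum, in electronic energy at ωB97M-V/def2-TZVP//B3LYP-D3(BJ)/def2-SVP in the gas phase. As for the climb, the blind forecast of 27.0 kcal/mol for the barrier in electronic energy above the reactant at its lowest located minimum at ωB97M-V/def2-TZVP//B3LYP-D3(BJ)/def2-SVP in the gas phase turned out 11.4 kcal/mol too low.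

Zero-point energy comes next, with a barrier that comes to 37.4 kcal/mol above the reactant at its lowest located minimum, in electronic energy with zero-point energy at ωB97M-V/def2-TZVP//B3LYP-D3(BJ)/def2-SVP in the gas phase. Enthalpy then brings a barrier that comes to 36.9 kcal/mol above the reactant at its lowest located minimum, in enthalpy at ωB97M-V/def2-TZVP//B3LYP-D3(BJ)/def2-SVP in the gas phase. The free energy of activation is the free-energy difference between the saddle point and the reactant in a chosen standard state, the quantity that stands in the exponent of a rate constant. The harmonic treatment gives a barrier that comes to 38.7 kcal/mol above the reactant at its lowest located minimum, in free energy (harmonic, 1 atm) at ωB97M-V/def2-TZVP//B3LYP-D3(BJ)/def2-SVP in the gas phase. A second treatment of the low modes gives a barrier that comes to 38.3 kcal/mol above the reactant at its lowest located minimum, in free energy (low modes after Grimme, 1 atm) at ωB97M-V/def2-TZVP//B3LYP-D3(BJ)/def2-SVP in the gas phase. The standard state comes next, and the harmonic treatment then gives a barrier that comes to 38.7 kcal/mol above the reactant at its lowest located minimum, in free energy (harmonic, 1 M) at ωB97M-V/def2-TZVP//B3LYP-D3(BJ)/def2-SVP in the gas phase. The second treatment gives a barrier that comes to 38.3 kcal/mol above the reactant at its lowest located minimum, in free energy (low modes after Grimme, 1 M) at ωB97M-V/def2-TZVP//B3LYP-D3(BJ)/def2-SVP in the gas phase.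

The starting point of the count can move as well, which gives a barrier that comes to 35.8 kcal/mol above the minimum at the reactant end of the path, in electronic energy at ωB97M-V/def2-TZVP//B3LYP-D3(BJ)/def2-SVP in the gas phase.

The path shows a -15.1 kcal/mol reaction energy between the minima at the two ends of the path, in electronic energy at ωB97M-V/def2-TZVP//B3LYP-D3(BJ)/def2-SVP in the gas phase. The calculation also has a -17.6 kcal/mol reaction energy between the minima at the two ends of the path, in electronic energy at B3LYP-D3(BJ)/def2-SVP in the gas phase. The step has a -15.7 kcal/mol reaction energy between the reactant and the product, each at its lowest located minimum, in electronic energy at ωB97M-V/def2-TZVP//B3LYP-D3(BJ)/def2-SVP in the gas phase. The blind forecast of -17.0 kcal/mol for the reaction energy in electronic energy between the reactant and the product, each at its lowest located minimum at ωB97M-V/def2-TZVP//B3LYP-D3(BJ)/def2-SVP in the gas phase turned out 1.3 kcal/mol too low, which counts as a hit.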